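On seeing the two structures, the forecaster thought of a ring closure that would join a cumulated carbon pair to an alkene bearing two methoxy groups. The drawn reaction is `O=[C:4]=[CH:3]F.CO[C:7](OC)=[CH2:9]>>CO[C:7]1(OC)[C:4](=O)[C@@H:3](F)[CH2:9]1`, and partner A is `O=[C:4]=[CH:3]F`, which bears C3 and C4, and partner B is `[CH2:9]=[C:7](OC)OC`, which bears C7 and C9. In the product, C3, C4, C7 and C9 make up a four-membered ring. C3 carries the fluorine, C4 the carbonyl oxygen, C7 both methoxy groups, and C9 is a methylene end. The new bonds are C3-C9 and C4-C7.

The forecaster reasoned that the two methoxy groups would push electron density onto C9 and make it the donating end of its molecule. It reasoned that the central carbon of the other molecule should be the atom most eager to accept. The forecaster judged the given pairing of atoms to be mismatched in polarity, and it expected the barrier to stand above that of a matched pairing. The forecaster thought that the fluorine would make up for part of this, and that the small size of both molecules would help as well. For the geometry, the forecaster argued that C3-C9 should profit from the donating character of C9 and would already be the shorter contact at the saddle point. C4-C7 was expected to remain the longer contact, since the forecaster pictured a twisted approach and an unwilling C7. With one bond advanced and the other only starting, the forecaster concluded that the transition state would be central.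

The orbital energies of the separate molecules come before any geometry. The frontier levels include the HOMO of partner B at -5.7 eV at B3LYP-D3(BJ)/def2-SVP and the LUMO of partner A at -2.3 eV at B3LYP-D3(BJ)/def2-SVP. Set against the opposite pairing, the gap from the HOMO of partner B to the LUMO of partner A at B3LYP-D3(BJ)/def2-SVP, 3.4 eV, is smaller than the gap from the HOMO of partner A to the LUMO of partner B at B3LYP-D3(BJ)/def2-SVP, 8.1 eV. The direction of electron flow can be read at the saddle point itself, once the conventions are fixed: bond orders are Wiberg bond orders in the IAO basis and charges are IAO charges, at B3LYP-D3(BJ)/def2-SVP. In the optimised saddle point, partner B has given up 0.21 e of charge at the transition state.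

The geometry of that structure is the next question. The contact at the methylene end appears as C3-C9 measuring 2.42 Å at the transition state, against C3-C9 measuring 1.54 Å at the product end of the path. On this distance, the blind forecast of 2.10 Å for C3-C9 at the transition state is 0.32 Å shorter than the calculated value. The contact between the carbonyl carbon and the carbon bearing the methoxy groups comes out as C4-C7 measuring 1.78 Å, to be set beside C4-C7 measuring 1.57 Å at the product end of the path. The blind forecast of 2.55 Å for C4-C7 at the transition state is 0.77 Å longer than the calculated value.

The vibration that carries the system over the saddle point is characterised by a single imaginary frequency of 374i cm-1. Within that motion, of the stretching of the two forming bonds in the imaginary mode, C4-C7 makes up 89%. The path itself is followed from the saddle point in both directions, and the path has a single stage.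

The height of the saddle point remains. As a convention for the energies, unless something else is named, an energy here is an electronic energy at ωB97M-V/def2-TZVP on geometries from B3LYP-D3(BJ)/def2-SVP in the gas phase, and a barrier is counted from the complex of the two partners. Between the two ends, the calculation finds a reaction energy of -30.6 kcal/mol in electronic energy between the minima at the two ends of the path at ωB97M-V/def2-TZVP//B3LYP-D3(BJ)/def2-SVP in the gas phase. The climb to the saddle point corresponds to a barrier in electronic energy above the complex of the two partners at ωB97M-V/def2-TZVP//B3LYP-D3(BJ)/def2-SVP in the gas phase that comes to 24.3 kcal/mol. For this quantity, the blind forecast of 18.0 kcal/mol for the barrier in electronic energy above the complex of the two partners at ωB97M-V/def2-TZVP//B3LYP-D3(BJ)/def2-SVP in the gas phase lies 6.3 kcal/mol under the calculated value.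

The bond orders tell how far each of the four changing bonds has come. The two new bonds show a C3-C9 bond order of 0.30 at the transition state and a C4-C7 bond order of 0.55. The two bonds drawn double in the starting molecules show a C3-C4 bond order of 1.33 and a C7-C9 bond order of 1.17. Expressed as progress, C3-C9 has made 31% of its change in bond order, and C4-C7 has made 63% of its change in bond order. Over both of them, the two forming bonds have made 47% of their change in bond order on average. As to where the saddle point lies along the path, the blind forecast that the transition state would be central holds: the transition state is central.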